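`O=[N+]([O-])/[CH:3]=[CH:2]/[CH:4]=[CH2:1].C[N:7]=[O:5]>>C[N:7]1[C@@H:3]([N+](=O)[O-])[CH:2]=[CH:4][CH2:1][O:5]1`

`[CH2:3]=[CH:2][CH:4]=[CH2:1].C[N:7]=[O:5]>>C[N:7]1[CH2:3][CH:2]=[CH:4][CH2:1][O:5]1`

Read from left to right, both reactions drawn here are of one class: each is a hetero-Diels-Alder reaction of a diene with a heterodienophile.

The nitro member and the hydrogen member share one heterodienophile, nitrosomethane, whose N7 carries a methyl group and is double-bonded to O5, and one four-carbon chain, C3-C2-C4-C1, with double bonds at C3-C2 and C4-C1. In both, C3-N7 and C1-O5 form as new bonds, and no link between atoms is lost. C3-C2 drops to a single bond, C4-C1 drops to a single bond, N7-O5 drops to a single bond, and C2-C4 rises to a double bond. The one change lies on C3, a terminus of the diene and an atom that gains a bond to N7: the nitro member carries a nitro group there, attached through its nitrogen, and the hydrogen member carries a hydrogen in its place. The diene of the nitro member is nitrobutadiene; that of the hydrogen member is butadiene. Each product is a six-membered ring running N7, C3, C2, C4, C1, O5, with its one double bond at C2-C4 and the methyl group on N7. In the nitro member's product, C3 bears the nitro group and one hydrogen and is a stereocentre as drawn; in the hydrogen member's product, C3 is a methylene carbon.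

The zero of both barriers is the separated molecules; each structure is the one optimised in the gas phase, and the solvent model is laid on it by a single point; the barriers are told in electronic energy, all of them at B3LYP-D3(BJ)/def2-SVP; which barrier is the lower is said only for gaps over 1.0 kcal/mol.

In the gas phase, the nitro member has a barrier of 11.1 kcal/mol and the hydrogen member one of 11.6 kcal/mol, a gap of 0.5 kcal/mol: too close to call.

In a conductor-like polarizable continuum model of acetonitrile the barrier is 12.8 kcal/mol for the nitro member and 11.7 kcal/mol for the hydrogen member; between the two lies a gap of 1.1 kcal/mol, the hydrogen member being the lower.

The nitro member's barrier moves by +1.7 kcal/mol from the gas phase to the conductor-like model of acetonitrile, the hydrogen member's by +0.1 kcal/mol; the gap between the two, counted as the hydrogen member's barrier less the nitro member's, changes from +0.5 kcal/mol to -1.1 kcal/mol, by 1.6 kcal/mol.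

Taking the counted pairs of the class together, 501 pairs of 513 reactions, the median size of a barrier's move is 0.9 kcal/mol, that of a gap's move 0.6 kcal/mol; 1.3 kcal/mol or less holds for eight of ten gaps; where the gap is called in the gas phase, in 350 pairs, the order holds in the conductor-like model of acetonitrile in 322, turns in none and is too close to call in 28; this pair is one of those counted.

Should a further pair of this class come up, the gap in the gas phase stands for the gap in the conductor-like model of acetonitrile, give or take 1.3 kcal/mol in eight cases of ten; against a gap's 0.6 kcal/mol, a barrier's own median move is 0.9 kcal/mol: more, but not twice as much; none of these numbers says how accurate the continuum model is.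

Here the gap moves by 1.6 kcal/mol and so lies beyond the 1.3 kcal/mol that eight of ten keep; too close to call in the gas phase, the pair's order is called in the conductor-like model of acetonitrile: the hydrogen member has the lower barrier.

How often such an estimate holds was counted on some computed cases of the class; for further cases it may hold less often.

The members are compared by their exo transition states, and the endo ones are left out. The gas-phase barriers are better taken from ωB97M-V/def2-TZVP, which on the same geometries gives 20.9 kcal/mol for the nitro member and 21.9 kcal/mol for the hydrogen member.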